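`COc1cccc([C:7]#[C:8][CH2:2][N+:5](C)(C)[O-:6])c1>>COc1cccc([C:7](=[C:8]=[CH2:2])[O:6][N:5](C)C)c1`

`C[N+:5](C)([O-:6])[CH2:2][C:8]#[C:7]c1ccc(C#N)cc1>>C[N:5](C)[O:6][C:7](c1ccc(C#N)cc1)=[C:8]=[CH2:2]`

Each of the two reactions drawn here, read from left to right, is a [2,3] shift of propargylamine N-oxides to O-allenyl hydroxylamines.

In the 3-methoxyphenyl member and the 4-cyanophenyl member alike, the reacting chain is the same. N5 carries two methyl groups and a formal positive charge, O6 is bonded to N5 alone and carries a formal negative charge, and C2 is a methylene carbon that joins N5 to the alkyne carbon C8. C8 is triply bonded to C7, and C7 bears an aromatic ring. In both reactions C7-O6 forms and C2-N5 breaks, while the nitrogen-oxygen bond stays in place. C8-C2 is drawn single in the reactant and double in the product; C7-C8 is drawn triple in the reactant and double in the product.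

The one group that is changed is the aryl group on C7, the atom that takes up the new bond to O6. It is 3-methoxyphenyl in the one member and 4-cyanophenyl in the other. The methoxy group stands meta to the ring carbon bonded to C7, and the cyano group stands para to that ring carbon; both substituents sit on the ring, away from the reacting atoms.

Each product is an allene: C7, C8 and C2 form a chain of two cumulated double bonds that ends in a methylene group at C2. C7 bears the aryl group and O6, and O6 is bonded to N5, now a neutral nitrogen with its two methyl groups.

Both kinds of energy are computed on one set of geometries, optimised at B3LYP-D3(BJ)/def2-SVP, with the harmonic frequencies from there; both members' barriers are counted from the reactant at its lowest located minimum; the barriers are given at B3LYP-D3(BJ)/def2-SVP, in the gas phase, all of them; a gap is called only where it is larger than 1.0 kcal/mol; the zero-point-corrected energy is the electronic energy plus the zero-point energy of the harmonic vibrations.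

In electronic energy the barrier is 12.8 kcal/mol for the 3-methoxyphenyl member and 11.2 kcal/mol for the 4-cyanophenyl member; the 4-cyanophenyl member's is the lower by 1.6 kcal/mol.

For the 3-methoxyphenyl member the barrier in the zero-point-corrected energy is 11.0 kcal/mol, for the 4-cyanophenyl member it is 9.6 kcal/mol; the gap is 1.4 kcal/mol, and the lower barrier is the 4-cyanophenyl member's.

From electronic energy to the zero-point-corrected energy the 3-methoxyphenyl member's barrier moves by -1.8 kcal/mol and the 4-cyanophenyl member's by -1.6 kcal/mol; taken as the 4-cyanophenyl member's barrier less the 3-methoxyphenyl member's, the gap is -1.6 kcal/mol in electronic energy and -1.4 kcal/mol in the zero-point-corrected energy, a move of 0.2 kcal/mol.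

Taking the counted pairs of the class together, 46 pairs of 36 reactions, the same change of the kind of energy moves a barrier by 1.7 kcal/mol in the median and a pair's gap by 0.1 kcal/mol, sizes without sign; eight of ten gaps move by 0.1 kcal/mol or less; where the gap is called in electronic energy, in 18 pairs, the order holds in the zero-point-corrected energy in 16, turns in none and is too close to call in 2; this pair is among those counted.

Turning to a further pair of the class, carry the gap over from electronic energy to the zero-point-corrected energy unchanged and allow 0.1 kcal/mol, which covers eight cases of ten; the barriers themselves move at least twice as far: 1.7 kcal/mol in the median against 0.1 kcal/mol; how true the harmonic treatment is lies outside these numbers.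

Here the gap moves by 0.2 kcal/mol, which is beyond the allowance of 0.1 kcal/mol; the 4-cyanophenyl member has the lower barrier in electronic energy and in the zero-point-corrected energy alike: the order holds.

How often such an estimate holds was counted on some computed cases of the class; for further cases it may hold less often.

The electronic barriers are better taken from ωB97M-V/def2-TZVP, which on the same geometries gives 22.8 kcal/mol for the 3-methoxyphenyl member and 20.0 kcal/mol for the 4-cyanophenyl member.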